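Bonds to make and break, read off `C=[CH2:3].C=C[NH:5][CH:1]=O>>C=[CH:3][CH:1]=O.C=C[NH2:5]`: C1-C3 and N5-H3 form, H3-C3 and N5-C1 break. The steps of one class all share one pattern of changing bonds between the same elements; in this step a carbon-carbon bond forms, a hydrogen-nitrogen bond forms, a carbon-hydrogen bond breaks and a carbon-nitrogen bond breaks; the members are steps that start from two molecules, taken from a public data set and computed anew. Membership goes by the changing bonds and by which of them share an atom, not by what else the molecules bear; the largest member has 10 non-hydrogen atoms.

Now the two molecules as drawn. One is ethene: two carbons joined by a double bond, with two hydrogens on each. C3 is one of those carbons, and H3 is one of its two hydrogens. The other end of the double bond is a methylene end. The second molecule is a formamide with a vinyl group on nitrogen. N5 carries three things: a hydrogen, the vinyl group and the formyl carbon C1. C1 carries one hydrogen and a double bond to oxygen. The vinyl group is joined to N5 through its substituted carbon, and its other end is again a methylene end. Both molecules are neutral as drawn. The reacting atoms are C1, C3, H3 and N5, and at the saddle point they form a ring of four atoms. New on the product side: C3 carries the formyl carbon C1 where H3 stood, which gives propenal, and N5 carries the former H3 where C1 stood, which gives ethenamine, with two hydrogens on N5.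

Gas phase, electronic energies, barriers from the separated molecules; the geometries come from B3LYP-D3(BJ)/def2-SVP. 77.2 kcal/mol at M06-2X/def2-TZVP, 77.4 kcal/mol at ωB97M-V/def2-TZVP: this step's barrier moves by +0.2 kcal/mol between the two. That move has a median of 0.0 kcal/mol in its class (130 steps computed alike) and runs from -0.9 kcal/mol to +0.5 kcal/mol in eight of ten: this step lies inside that span. In the median the class hardly moves, by 0.0 kcal/mol: what matters is the allowance; what carries over to a next step computed alike is the barrier at M06-2X/def2-TZVP plus the class's median, with an allowance of 0.9 kcal/mol, as an estimate of the barrier at ωB97M-V/def2-TZVP: it held in eight of ten or more of these steps. If nothing is added, this step's barrier at M06-2X/def2-TZVP is 0.2 kcal/mol off the one at ωB97M-V/def2-TZVP; with the median added the sum reads 77.2 kcal/mol and misses by 0.2 kcal/mol: within the allowance. This step belongs to the 130 steps counted.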